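Across `C1CC([C:9]2=[CH:3][CH2:6]O[CH2:7]2)C1>>C1CC([c:9]2[cH:3][cH:6]o[cH:7]2)C1.[H][H]`, the bonds to be made and broken are H7-H6, which forms, and H7-C7 and C6-H6, which break. As drawn, from left to right, this step is a loss of dihydrogen from a five-membered ring (a 1,4-elimination across the ring). The reactant is a dihydrofuran, a five-membered ring in which the oxygen links C6 and C7, while C9 and C3 share the ring's double bond, C9-C3. C6 bears H6 and one further hydrogen, and C7 bears H7 and one further hydrogen. C3, the neighbour of C6, bears one hydrogen; C9, the neighbour of C7, bears a cyclobutyl group. In the product, a furan ring, C7-C9 and C3-C6 rise to double bonds and C9-C3 drops to a single bond, and C6 and C7 each bear one hydrogen. On geometries from B3LYP-D3(BJ)/def2-SVP throughout: electronic energies in the gas phase, with barriers from the reactant at its lowest located minimum. -1.6 kcal/mol: by so much this step's barrier moves from M06-2X/def2-TZVP, 56.2 kcal/mol, to ωB97M-V/def2-TZVP, 54.6 kcal/mol. The moves of 266 steps computed alike in its class have the median -1.1 kcal/mol; eight of ten are found in the span from -1.7 kcal/mol to -0.9 kcal/mol: this step lies inside that span. To estimate the barrier at ωB97M-V/def2-TZVP of a next step computed alike, take its barrier at M06-2X/def2-TZVP, add the median of the class and keep 0.6 kcal/mol as allowance; eight of ten or more of the counted steps lay inside. By themselves this step's two barriers differ by 1.6 kcal/mol; the sum comes to 55.1 kcal/mol with the median, 0.5 kcal/mol away: within the allowance. This step is one of the 266 steps counted.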